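Student: Given `COC(=O)C[C:8]#[N+:2][S-:1].C1CC1[CH:7]=[CH2:5]>>COC(=O)C[C:8]1=[N:2][S:1][CH2:5][C@@H:7]1C1CC1`, how do I follow this step from one side to the other?

Tutor: Start with what the drawing tells you, and take each partner in turn. In the sulfur-bearing partner, C8 is the carbon at the end of the triple bond to N2, and it also carries a methylene group that leads on to a methyl ester. N2 bears the formal positive charge, and S1, bonded to N2, bears the formal negative charge. In the other partner, C7 and C5 are the two carbons of the double bond: C7 carries a cyclopropyl ring and one hydrogen, and C5 is a methylene end with two hydrogens.

Now compare the two sides. C8-C7 forms, and S1-C5 forms. C7-C5 drops to a single bond. C8-N2 is drawn triple on the reactant side and double on the product side. The product carries a five-membered ring and shows no formal charges. On that ring, C8 holds the chain with the ester group and C7 holds the cyclopropyl ring.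

As drawn, from left to right, this step is a 1,3-dipolar cycloaddition of a nitrile sulfide to an alkene.

The drawing leaves some matters open: the place of the transition state on the path, its height, and the state of the two new bonds at points along the way. To read the numbers, take two conventions along. For the energies, barriers are counted from the complex of the two partners; unless something else is named they are given in electronic energy, in the gas phase, at B3LYP-D3(BJ)/def2-SVP. For the bonds, charges are IAO charges and bond orders are Wiberg bond orders in the IAO basis.

Where does the transition state lie? The transition state lies at 36% of the stretch of the path in which the bonds change. Judged by how far the bond changes have come, the transition state is early. Keep your eye on C8-C7 and S1-C5: at 36% of the stretch of the path in which the bonds change the electronic energy at B3LYP-D3(BJ)/def2-SVP in the gas phase is 12.6 kcal/mol above the complex of the two partners, with C8-C7 at 2.27 Å (bond order 0.27), S1-C5 at 2.73 Å (0.27).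

How high is the climb? The calculation gives a barrier of 12.6 kcal/mol in electronic energy above the complex of the two partners at B3LYP-D3(BJ)/def2-SVP in the gas phase. Beside it stands a barrier of 15.4 kcal/mol in electronic energy above the complex of the two partners at ωB97M-V/def2-TZVP//B3LYP-D3(BJ)/def2-SVP in the gas phase.

In how many stages do the bonds change? Along the path the bonds change in one stage.

Return to C8-C7 and S1-C5 once more: at 96% of the stretch of the path in which the bonds change the electronic energy at B3LYP-D3(BJ)/def2-SVP in the gas phase is 23.7 kcal/mol below the complex of the two partners, with C8-C7 at 1.58 Å (bond order 0.94), S1-C5 at 2.17 Å (0.88). The point at 96% of that stretch is not the path's end: its energy stands 14.2 kcal/mol above the minimum at the product end of the path. The step carries a reaction energy of -37.9 kcal/mol in electronic energy between the minima at the two ends of the path at B3LYP-D3(BJ)/def2-SVP in the gas phase. With the geometries unchanged, a better level, ωB97M-V/def2-TZVP, gives this step a reaction energy of -47.2 kcal/mol.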